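`C[C:8]1=[CH:1][CH2:9][CH2:6][CH:3]=[C:11]1c1ccoc1.[CH:13]#[CH:4]`

Before any energy, what do the drawn structures actually say? The ring carries a methyl group on C8 and a furan ring on C11, and these two carbons are bonded to each other. C1 and C3 each hold one hydrogen. C9 and C6 each hold two hydrogens and are bonded to each other. C9 is joined to C1 and C1 to C8; C6 is joined to C3 and C3 to C11. Neither substituent therefore stands on a carbon that gives up a hydrogen. The partner is a bare alkyne, with one hydrogen on each of C13 and C4 and no other group.

The reaction as drawn is `C[C:8]1=[CH:1][CH2:9][CH2:6][CH:3]=[C:11]1c1ccoc1.[CH:13]#[CH:4]>>C[c:8]1[cH:1][cH:9][cH:6][cH:3][c:11]1-c1ccoc1.[CH2:13]=[CH2:4]`.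

The step drawn here, read from left to right, is a transfer of two hydrogens from a cyclohexadiene to an alkyne, drawn as one step.

What has to be checked in that drawing? H9 starts on C9 and H6 starts on C6. H9-C9 and C6-H6 break; H9-C13 and H6-C4 form. On the right, the six-membered ring is drawn as a benzene ring, and C13-C4 is drawn double where the left side has it triple.

The saddle point of this step and the minima on both sides were optimised at B3LYP-D3(BJ)/def2-SVP. Every other level named below is a single point on those geometries. That leaves three things open. How high is the barrier at the level of the geometry? What do the other three levels give for this saddle point? And how far does each of those barriers stand from the reference?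

The setting, unless another is named: electronic energy, B3LYP-D3(BJ)/def2-SVP, the gas phase, with a barrier measured from the separated molecules.

For the height of this saddle point, the calculation gives a 23.4 kcal/mol barrier at B3LYP-D3(BJ)/def2-SVP in the gas phase, in electronic energy, above the separated molecules. Does that number stand alone? The next single point yields a 29.6 kcal/mol barrier at B3LYP/6-31G(d)//B3LYP-D3(BJ)/def2-SVP in the gas phase, in electronic energy, above the separated molecules. Keeping that basis set, the following level brings a 25.3 kcal/mol barrier at B3LYP-D3(BJ)/6-31G(d)//B3LYP-D3(BJ)/def2-SVP in the gas phase, in electronic energy, above the separated molecules. The remaining level, with another functional and another basis set, yields a 31.7 kcal/mol barrier at ωB97X-D/def2-TZVP//B3LYP-D3(BJ)/def2-SVP in the gas phase, in electronic energy, above the separated molecules.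

What about the two ends of the path, the starting molecules and the products? Between them lies a reaction energy of -55.4 kcal/mol at B3LYP-D3(BJ)/def2-SVP in the gas phase, in electronic energy, between the separate, relaxed molecules of the two sides. The next single point brings a reaction energy of -56.5 kcal/mol at B3LYP/6-31G(d)//B3LYP-D3(BJ)/def2-SVP in the gas phase, in electronic energy, between the separate, relaxed molecules of the two sides. The following one brings a reaction energy of -56.3 kcal/mol at B3LYP-D3(BJ)/6-31G(d)//B3LYP-D3(BJ)/def2-SVP in the gas phase, in electronic energy, between the separate, relaxed molecules of the two sides. The remaining level yields a reaction energy of -51.5 kcal/mol at ωB97X-D/def2-TZVP//B3LYP-D3(BJ)/def2-SVP in the gas phase, in electronic energy, between the separate, relaxed molecules of the two sides.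

A careful reader still wants each barrier set against the reference, level by level and in the same sequence. With B3LYP-D3(BJ)/def2-SVP as the reference, B3LYP/6-31G(d)//B3LYP-D3(BJ)/def2-SVP gives a barrier, counted from the separated molecules, that is 6.2 kcal/mol higher, in electronic energy in the gas phase. For the second single point, with B3LYP-D3(BJ)/def2-SVP as the reference, B3LYP-D3(BJ)/6-31G(d)//B3LYP-D3(BJ)/def2-SVP gives a barrier, counted from the separated molecules, that is 1.9 kcal/mol higher, in electronic energy in the gas phase. For the remaining level, with B3LYP-D3(BJ)/def2-SVP as the reference, ωB97X-D/def2-TZVP//B3LYP-D3(BJ)/def2-SVP gives a barrier, counted from the separated molecules, that is 8.3 kcal/mol higher, in electronic energy in the gas phase.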